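The tert-butyl member: `CC(C)/[CH:2]=[S+:6]/[O-:4].CC(C)(C)[C:5]#[CH:3]>>CC(C)[C@H:2]1[S:6][O:4][CH:3]=[C:5]1C(C)(C)C`

The dimethoxymethyl member: `CC(C)/[CH:2]=[S+:6]/[O-:4].COC(OC)[C:5]#[CH:3]>>COC(OC)[C:5]1=[CH:3][O:4][S:6][C@H:2]1C(C)C`

As drawn, from left to right, either reaction is a 1,3-dipolar cycloaddition of a sulfine (a thiocarbonyl oxide) to an alkyne.

What stays the same in both: the sulfine partner, `CC(C)/[CH:2]=[S+:6]/[O-:4]`, has an isopropyl group and one hydrogen on C2, a double bond from C2 to S6, and O4 on S6. The drawing puts a plus charge on S6 and a minus charge on O4. The other partner is a terminal alkyne each time, with the triple bond C5-C3; C3 carries the hydrogen and C5 carries the substituent. Two bonds form, the same two in both members: C2-C5 and O4-C3. Nothing is drawn as breaking outright. C2-S6 drops to a single bond, and the triple bond C5-C3 ends up as a double bond.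

The one change between the members is the group on C5. The tert-butyl member has a carbon carrying three methyl groups there; the dimethoxymethyl member has a carbon carrying one hydrogen and two methoxy groups. This group sits directly on a reacting atom, one end of the new bond C2-C5. Each product is an uncharged five-membered ring of C2, S6, O4, C3 and C5, with the isopropyl group on C2 and the varied group on C5.

At 1.0 kcal/mol or less a gap counts as too close to call; a barrier means, for both members, the height above the separated molecules; the energies at both levels rest on the geometries optimised at B3LYP-D3(BJ)/def2-SVP; the numbers compared are electronic energies in the gas phase.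

The tert-butyl member comes to a barrier of 14.9 kcal/mol at B3LYP-D3(BJ)/def2-SVP, the dimethoxymethyl member to one of 8.2 kcal/mol; the dimethoxymethyl member's is the lower by 6.7 kcal/mol.

The barriers at ωB97M-V/def2-TZVP are 25.9 kcal/mol for the tert-butyl member and 19.6 kcal/mol for the dimethoxymethyl member; between the two lies a gap of 6.3 kcal/mol, the dimethoxymethyl member being the lower.

With the change of level the tert-butyl member's barrier moves by +11.0 kcal/mol and the dimethoxymethyl member's by +11.4 kcal/mol; the gap between the two, counted as the dimethoxymethyl member's barrier less the tert-butyl member's, changes from -6.7 kcal/mol to -6.3 kcal/mol, by 0.4 kcal/mol.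

With 562 pairs of 457 reactions of this class counted, a gap moves by 0.5 kcal/mol in the median where a barrier moves by 10.3 kcal/mol (sizes alone), and by 1.1 kcal/mol or less in eight pairs of ten; among the 276 pairs with a called gap at B3LYP-D3(BJ)/def2-SVP the order is the same at ωB97M-V/def2-TZVP for 214, the other way round for none and too close to call for 62; this pair is among those counted.

As for a further pair of this class, the gap at B3LYP-D3(BJ)/def2-SVP carries over to ωB97M-V/def2-TZVP as it is, within 1.1 kcal/mol in eight cases of ten; against a gap's 0.5 kcal/mol, a barrier's own median move is 10.3 kcal/mol: twice as much or more; the 1.1 kcal/mol comes from the spread of the gaps' moves and says nothing of the error of either level.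

This pair's gap moves by 0.4 kcal/mol, within the allowance of 1.1 kcal/mol; the order of the two holds, with the dimethoxymethyl member the lower at B3LYP-D3(BJ)/def2-SVP as at ωB97M-V/def2-TZVP.

How often such an estimate holds was counted on some computed cases of the class; for further cases it may hold less often.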